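`C[C:1]#[CH:2].C1COC([S:5][OH:4])O1`

What sits on the reacting atoms as drawn? C1 of the alkyne bears a methyl group, C2 bears one hydrogen, and S5 of the sulfenic acid bears a ring carbon and O4, which carries H4: `C[C:1]#[CH:2].C1COC([S:5][OH:4])O1>>C[C:1](=[CH2:2])[S@:5](C1OCCO1)=[O:4]`.

As drawn, from left to right, this step is a syn addition of a sulfenic acid to an alkyne over five centres, giving the vinyl sulfoxide.

What are the two molecules? One is `C#CC`, propyne, a terminal alkyne of three carbons. The other is `OSC1OCCO1`, whose five-membered ring holds three carbons and two oxygens; the carbon between the two oxygens carries the sulfur and one hydrogen.

Which bonds change? O4-H4 breaks, H4 passes to C2, and C2-H4 forms. At C1, the bond C1-S5 forms.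

What does the product look like? In `[CH2:2]=[C:1](C)[S@@:5](=[O:4])C1OCCO1`, C2 is a methylene end. C2-C1 is drawn triple in the alkyne and double in the product. The sulfur-oxygen bond is drawn single in the acid and double in the sulfoxide, and S5 is drawn as a stereocentre.

Each barrier stands above the separated molecules; one level serves throughout, B3LYP-D3(BJ)/def2-SVP, and the energies are electronic; nothing was optimised in a solvent model: the gas-phase geometries are kept, and the energy in such a model is computed on them as they are. This step's barrier is 8.4 kcal/mol in the gas phase and 10.8 kcal/mol in a conductor-like polarizable continuum model of acetonitrile, a shift of +2.4 kcal/mol with the change of medium. Among the steps counted for the class, 338 in all, the median of the shifts is +3.0 kcal/mol, and +2.3 kcal/mol to +3.7 kcal/mol is the span of eight in ten; this step, itself counted, lies within that span. Where a further step of this class comes in, to get the barrier in the conductor-like model of acetonitrile, add 3.0 kcal/mol to the one in the gas phase; the margin on that is 0.7 kcal/mol, the span's greatest distance from the median; that margin is on the change of medium alone. With this step's own numbers the rule reads 8.4 kcal/mol plus 3.0 kcal/mol, or 11.4 kcal/mol, while the conductor-like model of acetonitrile gives 10.8 kcal/mol; the gap, 0.6 kcal/mol, lies inside the margin; with nothing added the gap would be 2.4 kcal/mol.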